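`C/[CH:3]=[C:7](O)\[N:8]=[C:9](\N)[CH2:4]O`

A: Two bonds carry the step. C4-C3 forms and C4-C9 breaks. C4 is the methylene carbon that bears the hydroxyl group, and it is the only atom that changes its partner.

B: Show me the chain it travels along.

A: The reactant is `C/[CH:3]=[C:7](O)\[N:8]=[C:9](\N)[CH2:4]O`. C4 hangs on C9, the carbon that also holds the amino group. C9 is doubly bonded to N8, N8 is singly bonded to C7, and C7 carries a hydroxyl group and a double bond to C3. C3 bears the methyl group.

B: So C4 leaves one end of the chain C9, N8, C7, C3 and lands on the other end. What does the product look like?

A: It is `C[CH:3](/[C:7](O)=[N:8]\[C-:9]=[NH2+])[CH2:4]O`. As drawn, C7-C3 and N8-C9 drop to single bonds, while C7-N8 and the bond from C9 to the amino nitrogen rise to double bonds. C9 keeps two neighbours, N8 and the amino nitrogen, and is drawn with a negative formal charge next to a positively charged nitrogen.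

B: Then my questions are these. Where on the path does the transition state lie? How high is it? Where does C4 stand between its two partners at the top, and where near the product end?

A: Some conventions before any number: by bond order is meant the Wiberg bond order in the IAO basis, by charge the IAO charge. And for the energies, unless something else is named, an energy here is an electronic energy at B3LYP-D3(BJ)/def2-SVP in the gas phase, and a barrier is counted from the minimum at the reactant end of the path.

B: Start with the shape of the path.

A: In the calculation, the path runs in one stage. As for the place of the top, judged by how far the bond changes have come, the transition state is central.

B: Then go to the top and look at both distances from C4.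

A: There C4 has two carbon partners to be compared: at 49% of the stretch of the path in which the bonds change the electronic energy at B3LYP-D3(BJ)/def2-SVP in the gas phase is 76.4 kcal/mol above the minimum at the reactant end of the path, with C4-C3 at 2.09 Å (bond order 0.49), C4-C9 at 2.14 Å (0.40).

B: And the marks at which each of the two bonds has changed by the same share?

A: For the bond to the old partner, C4-C9 is half changed at 43% of the stretch of the path in which the bonds change. For the bond to the new partner, C4-C3 is half changed at 49% of that stretch.

B: That leaves the height as a barrier, and I want a second method beside it.

A: The path's own top corresponds to a 76.4 kcal/mol barrier in electronic energy above the minimum at the reactant end of the path at B3LYP-D3(BJ)/def2-SVP in the gas phase. A single-point energy on the same geometries yields an 80.6 kcal/mol barrier in electronic energy above the minimum at the reactant end of the path at ωB97M-V/def2-TZVP//B3LYP-D3(BJ)/def2-SVP in the gas phase.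

B: Now the product end. What remains to look at there is the contact of C4 with C9, the new link to C3, and the energy of a structure whose C9 has only two neighbours.

A: Close to the end of the stretch, at 96% of the stretch of the path in which the bonds change the electronic energy at B3LYP-D3(BJ)/def2-SVP in the gas phase is 51.0 kcal/mol above the minimum at the reactant end of the path, with C4-C3 at 1.65 Å (bond order 0.92), C4-C9 at 2.49 Å (0.06).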